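Which bonds change in `C[C:9](=[O:2])[C@@H:8](c1ccncc1)[SiH:6](C)C>>C/[C:9]([O:2][SiH:6](C)C)=[CH:8]\c1ccncc1`, and what barrier does this step have?

The bond to make is Si6-O2, and the bond to break is Si6-C8. The step drawn here, read from left to right, is a 1,3-shift of a silyl group from carbon to oxygen.

Start with the reactant, which is a ketone and carries no formal charge. Its carbonyl carbon, C9, bears a methyl group, is double-bonded to O2 and is singly bonded to C8. C8 is a stereocentre, drawn with one definite configuration. Its four neighbours are C9, a hydrogen, a pyridine ring and the silicon atom Si6. The pyridine ring is a six-membered ring with one nitrogen, and C8 is joined to the ring carbon opposite that nitrogen. Si6 bears two methyl groups and one hydrogen, and its fourth bond runs to C8. O2 has C9 as its sole neighbour. Read along the chain Si6, C8, C9, O2, and you see that two atoms separate the silicon from the oxygen that receives it.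

Two further bonds change in the same step. C8-C9 rises to a double bond, and C9-O2 drops to a single bond. The product is a silyl enol ether, also uncharged, in which O2 now links C9 to Si6. C8 now bears just the hydrogen and the pyridine ring and is no longer a stereocentre. The new double bond is drawn with the pyridine ring and the methyl group of C9 on the same side.

Both barriers are electronic energies in the gas phase, counted from the reactant at its lowest located minimum, on geometries from B3LYP-D3(BJ)/def2-SVP. This step's barrier reads 30.1 kcal/mol at B3LYP-D3(BJ)/def2-SVP and 28.2 kcal/mol at B3LYP-D3(BJ)/def2-TZVP, a move by -1.9 kcal/mol. Of its class 118 steps are computed alike: for them that move has a median of -1.6 kcal/mol, and eight of ten lie between -2.1 kcal/mol and -1.2 kcal/mol: this step lies inside that span. Add the class's median to a barrier at B3LYP-D3(BJ)/def2-SVP: in eight of ten or more of these steps the sum lay within 0.5 kcal/mol of the barrier at B3LYP-D3(BJ)/def2-TZVP; on a next step of the class allow for as much. On this step itself 30.1 kcal/mol with the median added gives 28.5 kcal/mol, 0.3 kcal/mol from the 28.2 kcal/mol at B3LYP-D3(BJ)/def2-TZVP: within that allowance; with nothing added the two barriers lie 1.9 kcal/mol apart; this step is one of the 118 steps counted.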